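The forecaster could see the drawn structures and the bonds that change, and it could see no number of the calculation. The reaction in front of it was `[CH:3]#[N+:2][O-:7].CC[C:4]#[C:8]C>>CC[c:4]1[o:7][n:2][cH:3][c:8]1C`. The step drawn here, read from left to right, is a 1,3-dipolar cycloaddition of a nitrile oxide to an alkyne. Partner A is `[CH:3]#[N+:2][O-:7]`, which bears N2, C3 and O7, and partner B is `C[C:8]#[C:4]CC`, which bears C4 and C8.

What can be read off the drawing? In partner A a chain runs from C3 through N2 to O7, with a formal positive charge on N2 and a formal negative charge on O7, and C3 carries one hydrogen. In partner B a triple bond joins C4 and C8. C4 bears an ethyl group and C8 bears a methyl group. Two bonds form, C3-C8 and O7-C4. The product `CCc1oncc1C` is a five-membered ring.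

How long should the two forming bonds be at the transition state? The forecaster reasoned that the two ends of partner A should differ. It expected the carbon end to be the larger and more polarizable one, and it expected the oxygen end to be the harder one. The forecaster concluded that the carbon end should do the main reaching toward a plain dialkyl alkyne. It expected C3-C8 to be advanced at the transition state, and it expected O7-C4 to stay much longer.

How high should the climb be? The forecaster judged that the ethyl and methyl groups would matter only modestly. It reasoned that they would put the barrier a little above that of the parent dipole with a bare alkyne. The forecaster thought that a nitrile oxide should have a low electronic barrier. It expected the entropic price of bringing two molecules together to come on top of that.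

What should the transition state look like? The forecaster reasoned that a strongly exergonic step should come early, with both forming bonds still long.

Now the calculation speaks, and here the level is M06-2X/def2-TZVP//B3LYP-D3(BJ)/def2-SVP in the gas phase, energies are told in free energy (harmonic, 1 M) and a barrier is measured from the separated molecules, save where something else is named.

What does the approach of the two partners cost? The 17.5 kcal/mol of electronic energy to distort partner A, the 7.4 kcal/mol of electronic energy to distort partner B and the electronic interaction energy of -11.3 kcal/mol between them add up to the barrier of 13.6 kcal/mol in electronic energy above the separated molecules at B3LYP-D3(BJ)/def2-SVP in the gas phase. The electronic distortion energy of partner A at B3LYP-D3(BJ)/def2-SVP in the gas phase, 17.5 kcal/mol, is larger than that of partner B, 7.4 kcal/mol.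

Which frontier orbitals face each other across the two partners? Partner B offers the HOMO of partner B at -6.7 eV at B3LYP-D3(BJ)/def2-SVP, and partner A offers the LUMO of partner A at 0.3 eV at B3LYP-D3(BJ)/def2-SVP. The gap from the HOMO of partner B to the LUMO of partner A at B3LYP-D3(BJ)/def2-SVP, 7.1 eV, is smaller than the gap from the HOMO of partner A to the LUMO of partner B at B3LYP-D3(BJ)/def2-SVP, 8.7 eV.

That leaves the height of the step itself. The step faces a 31.1 kcal/mol barrier above the separated molecules, in free energy (harmonic, 1 M) at M06-2X/def2-TZVP//B3LYP-D3(BJ)/def2-SVP in the gas phase. The blind forecast of 25.0 kcal/mol for the barrier in free energy (harmonic, 1 M) above the separated molecules at M06-2X/def2-TZVP//B3LYP-D3(BJ)/def2-SVP in the gas phase came out 6.1 kcal/mol too low. For the step as a whole the calculation has a -62.2 kcal/mol reaction energy between the separate, relaxed molecules of the two sides, in free energy (harmonic, 1 M) at M06-2X/def2-TZVP//B3LYP-D3(BJ)/def2-SVP in the gas phase.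

Next comes the geometry of the saddle point. The optimised structure has C3-C8 measuring 2.20 Å at the transition state. The forecast of 2.22 Å for C3-C8 came out 0.02 Å too long, which counts as a hit. Turning to the oxygen end, the same structure has O7-C4 measuring 2.44 Å. The forecast of 2.52 Å for O7-C4 came out 0.08 Å too long, which counts as a hit. The finished ring holds C3-C8 measuring 1.43 Å at the product end of the path and O7-C4 measuring 1.35 Å.

What motion carries the system across? The saddle point carries a single imaginary frequency of 450i cm-1, and the path has a single stage. Of the stretching of the two forming bonds in the imaginary mode, C3-C8 makes up 80%.

The last question concerns the bonds themselves. The bond orders are of Wiberg's kind, in the IAO basis and the charges are IAO charges, at B3LYP-D3(BJ)/def2-SVP. How far have they come at the saddle point? The two new bonds show a C3-C8 bond order of 0.27 at the transition state and an O7-C4 bond order of 0.18. Within the partners the calculation has an N2-O7 bond order of 1.44, a C3-N2 bond order of 2.17 and a C8-C4 bond order of 2.53. C3-C8 has made 22% of its change in bond order, and O7-C4 has made 15% of its change in bond order. The two forming bonds have made 19% of their change in bond order on average. The blind forecast that the transition state would be early holds: this is an early transition state.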